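I look at the two reactants, `CC[O:7][C:6](=O)O` and `[H][H]`, and at the two products, `O=[CH:6]O` and `CC[OH:7]`. What did the forecaster think on seeing them? The forecaster pictured a square of four reacting atoms. The forecaster reasoned that nothing in the surroundings would help much. Dihydrogen should be a poor partner in either sense, and its bond was thought to be very strong. With no metal and no base at hand, the forecaster expected the splitting of that bond to be costly.

I go on with its reasoning. The forecaster thought that the carbonyl oxygen and the hydroxyl group would make C6 somewhat electrophilic. The forecaster judged that O7 could take up a proton reasonably well. A slight polarisation of dihydrogen was expected, hydride toward C6 and proton toward O7, and that should take a bit off the cost. Even so, the forecaster concluded that the barrier would be very high. The forecaster argued that the square arrangement itself would be costly.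

Now the look of the transition state. The forecaster assumed an energy change close to neutral. From a very high barrier and that near balance, the forecaster inferred a transition state that would be even in its progress. It reasoned that both breaking bonds should be clearly stretched there. I have the forecast. I commit to it and turn to the calculation.

First I fix what the drawn structures demand. C6-Ha forms and O7-Hb forms. Hb-Ha breaks and O7-C6 breaks. The reacting atoms form a ring of four atoms at the transition state. The ethyl group stays on O7. The carbonyl oxygen and the hydroxyl group stay on C6.

The RGD1 data set gives the saddle point and the energies: electronic energies at B3LYP-D3/TZVP in the gas phase, each side as the set optimised it, each molecule on its own. Ours, on the set's geometries, are the bond orders (Wiberg, IAO basis) and the IAO charges, at B3LYP-D3(BJ)/def2-SVP. The set assigned the saddle point to this reaction with a trained classifier, and it reports no path followed from it at a DFT level.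

I begin with the hydrogen molecule. How long is its bond at the saddle point? The optimised structure has an Hb-Ha distance of 1.03 Å at the transition state. On that length: the forecast of 1.05 Å for Hb-Ha was 0.02 Å too long, which counts as a hit.

Next the other breaking bond. The calculation finds an O7-C6 distance of 1.62 Å. The forecast of 1.90 Å for O7-C6 was 0.28 Å too long.

The two forming bonds complete the ring. I read a C6-Ha distance of 1.50 Å and an O7-Hb distance of 1.24 Å.

Lengths are one measure. Bond orders are the other. For the breaking pair: the bond order of O7-C6 at the transition state, 0.63, is larger than that of Hb-Ha, 0.35. For the forming pair: the bond order of C6-Ha at the transition state, 0.37, and that of O7-Hb, 0.39, are about the same.

How far has each bond come? I take them one by one. Hb-Ha stands at 65% of its change in bond order at the transition state. O7-C6 stands at 42% of its change in bond order. Among the forming bonds, C6-Ha stands at 42% of its change in bond order, and O7-Hb stands at 44% of its change in bond order. I set two of them side by side: Hb-Ha is further along than C6-Ha at the transition state. For the other three, at the transition state, C6-Ha, O7-Hb and O7-C6 are about equally far along. Over the whole ring, the four forming and breaking bonds have made 48% of their change in bond order on average at the transition state. As to where that places the saddle point, the blind forecast that the transition state would be central holds: this is a central transition state.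

Now the energies. I take the balance of the two sides, then the way back, then the climb. The step comes with a 2.7 kcal/mol reaction energy. The back reaction has a 66.6 kcal/mol reverse barrier above the separate products. In the forward direction the computed result is a barrier above the separate reactants that comes to 69.3 kcal/mol. Against this number, the blind forecast of 78.0 kcal/mol for the barrier was 8.7 kcal/mol too high.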